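The forecaster could see the drawn structures, the list of changing bonds, the level and the medium, and it could see no number from the calculation. The reaction as drawn is `[H]/N=C\[NH:9][CH2:2][NH:5][C:8]#N>>[NH:5]=[CH2:2].[H]/N=C\[NH:9][C:8]#N`. In the reactant, C2 is a methylene carbon between N9 and N5, and C8 is the cyano carbon on N5. The cyano carbon has to move from N5 to N9, and the methylene carbon leaves with N5 in the small imine. N9-C8 forms, N5-C8 and C2-N9 break, and C2-N5 rises to a double bond. At the transition state the reacting atoms N9, C2, N5 and C8 form a ring of four atoms.

The forecaster reasoned that this four-centre arrangement would be costly because the forming N9-C8 bond and the breaking C2-N9 bond would share one nitrogen and would have to meet at a tight angle. The forecaster expected poor orbital overlap in that arrangement. It thought that the linear cyano carbon should soften this cost somewhat by accepting a nitrogen from the side. The forecaster concluded that the tight geometry should still dominate the height of the barrier. The transition state was expected to be central in character. The forecaster reasoned that C2-N9 would have to break completely for the imine to form, so that bond should be strongly stretched at the saddle point. The forecaster expected N5-C8 to be less stretched because donation from the N5 lone pair into the cyano group should reinforce that bond in the reactant.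

What follows is electronic energy at ωB97M-V/def2-TZVP on geometries from B3LYP-D3(BJ)/def2-SVP in the gas phase wherever nothing else is named, with each barrier counted from the minimum at the reactant end of the path. The climb to the saddle point comes first, and the calculation gives a barrier of 79.8 kcal/mol in electronic energy above the minimum at the reactant end of the path at ωB97M-V/def2-TZVP//B3LYP-D3(BJ)/def2-SVP in the gas phase. The blind forecast of 42.0 kcal/mol for the barrier in electronic energy above the minimum at the reactant end of the path at ωB97M-V/def2-TZVP//B3LYP-D3(BJ)/def2-SVP in the gas phase was 37.8 kcal/mol too low. Across the whole step the calculation then has a reaction energy of 12.9 kcal/mol in electronic energy between the minima at the two ends of the path at ωB97M-V/def2-TZVP//B3LYP-D3(BJ)/def2-SVP in the gas phase.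

Now the geometry. The path opens with N5-C8 measuring 1.34 Å at the reactant end of the path, and the optimised saddle point has N5-C8 measuring 1.60 Å at the transition state. The forecast of 1.75 Å for N5-C8 was 0.15 Å too long, which counts as a hit. The other breaking bond starts with C2-N9 measuring 1.43 Å at the reactant end of the path, and the saddle point has C2-N9 measuring 1.93 Å at the transition state. The forecast of 1.98 Å for C2-N9 was 0.05 Å too long, which counts as a hit. The forming bond stands with N9-C8 measuring 1.51 Å, against N9-C8 measuring 1.33 Å at the product end of the path.

Lengths alone leave open how far each bond has come. By bond order is meant the Wiberg bond order in the IAO basis, by charge the IAO charge, at B3LYP-D3(BJ)/def2-SVP. The computed saddle point carries an N9-C8 bond order of 0.83 at the transition state, an N5-C8 bond order of 0.70 and a C2-N9 bond order of 0.51. The imine bond in the making has a C2-N5 bond order of 1.29. The two nitrogens can be followed through their charges. N5 bears a charge of -0.35 e on N5 at the reactant end of the path and a charge of -0.41 e on N5 at the transition state. N9 bears a charge of -0.36 e on N9 at the reactant end of the path and a charge of -0.28 e on N9 at the transition state.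

In terms of progress, N9-C8 has made 69% of its change in bond order, N5-C8 has made 42% of its change in bond order and C2-N9 has made 50% of its change in bond order. The three forming and breaking bonds have made 54% of their change in bond order on average, with a synchronicity of 0.86 at the transition state. Along the path N9-C8 changes before N5-C8, and along the path the bonds change in one stage. On where the saddle point lies along the path, the blind forecast that the transition state would be central holds: the saddle point is central.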